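In `c1cc([C:5]2=[CH:8][CH:7]=[CH:13][CH2:12][CH2:1]2)ccn1.Cl[C:4]#[CH:9]>>c1cc(-[c:5]2[cH:1][cH:12][cH:13][cH:7][cH:8]2)ccn1.Cl[CH:4]=[CH2:9]`, the bonds C1-H1 and H12-C12 have to break, and the bonds H1-C4 and H12-C9 have to form. As drawn, from left to right, this step is a transfer of two hydrogens from a cyclohexadiene to an alkyne, drawn as one step. In the six-membered carbon ring on the left, C1 and C12 are neighbours, and each carries one of the two hydrogens that leave. Double bonds join C5 to C8 and C7 to C13, and C5 bears the ring that contains nitrogen. On the right, the carbon ring is a benzene ring, still attached through C5 to the nitrogen ring. The other molecule carries chlorine on C4 and a hydrogen on C9. A triple bond joins these two carbons on the left and a double bond on the right, where C4 holds the former H1 and C9 holds the former H12.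

How high is the saddle point above the separated molecules? How far does that number differ from level to level? And what energy lies between the two sides at each level? The saddle point and the minima on both sides were optimised at B3LYP-D3(BJ)/def2-SVP, and every other level here is a single point on those structures. The level is B3LYP-D3(BJ)/def2-SVP in the gas phase, the energies are given in electronic energy and a barrier is counted from the separated molecules, unless something else is named.

Two of the single-point levels share a functional and differ in basis set. For the first of them, going from B3LYP-D3(BJ)/def2-SVP to M06-2X/6-31G(d)//B3LYP-D3(BJ)/def2-SVP, in electronic energy in the gas phase, raises the barrier, counted from the separated molecules, by 9.4 kcal/mol. For its partner, going from B3LYP-D3(BJ)/def2-SVP to M06-2X/def2-TZVP//B3LYP-D3(BJ)/def2-SVP, in electronic energy in the gas phase, raises the barrier, counted from the separated molecules, by 11.6 kcal/mol. The third single-point level keeps that basis set under another functional. Here, going from B3LYP-D3(BJ)/def2-SVP to ωB97X-D/def2-TZVP//B3LYP-D3(BJ)/def2-SVP, in electronic energy in the gas phase, raises the barrier, counted from the separated molecules, by 9.6 kcal/mol. The fourth has the basis set of the geometry's own level. In this case, going from B3LYP-D3(BJ)/def2-SVP to PBE0-D3(BJ)/def2-SVP//B3LYP-D3(BJ)/def2-SVP, in electronic energy in the gas phase, lowers the barrier, counted from the separated molecules, by 2.0 kcal/mol.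

The barriers themselves come in the same order, opening with the geometry's own level, where the calculation gives a barrier that comes to 20.7 kcal/mol above the separated molecules, in electronic energy at B3LYP-D3(BJ)/def2-SVP in the gas phase. The first single point yields a barrier that comes to 30.1 kcal/mol above the separated molecules, in electronic energy at M06-2X/6-31G(d)//B3LYP-D3(BJ)/def2-SVP in the gas phase. Its partner yields a barrier that comes to 32.3 kcal/mol above the separated molecules, in electronic energy at M06-2X/def2-TZVP//B3LYP-D3(BJ)/def2-SVP in the gas phase. The third gives a barrier that comes to 30.3 kcal/mol above the separated molecules, in electronic energy at ωB97X-D/def2-TZVP//B3LYP-D3(BJ)/def2-SVP in the gas phase. The fourth gives a barrier that comes to 18.7 kcal/mol above the separated molecules, in electronic energy at PBE0-D3(BJ)/def2-SVP//B3LYP-D3(BJ)/def2-SVP in the gas phase.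

Now the two sides of the reaction, in the same order. The geometry's own level gives a reaction energy that comes to -59.5 kcal/mol between the separate, relaxed molecules of the two sides, in electronic energy at B3LYP-D3(BJ)/def2-SVP in the gas phase. The first single point yields a reaction energy that comes to -58.0 kcal/mol between the separate, relaxed molecules of the two sides, in electronic energy at M06-2X/6-31G(d)//B3LYP-D3(BJ)/def2-SVP in the gas phase. Its partner yields a reaction energy that comes to -55.3 kcal/mol between the separate, relaxed molecules of the two sides, in electronic energy at M06-2X/def2-TZVP//B3LYP-D3(BJ)/def2-SVP in the gas phase. The third gives a reaction energy that comes to -57.1 kcal/mol between the separate, relaxed molecules of the two sides, in electronic energy at ωB97X-D/def2-TZVP//B3LYP-D3(BJ)/def2-SVP in the gas phase. The fourth gives a reaction energy that comes to -59.4 kcal/mol between the separate, relaxed molecules of the two sides, in electronic energy at PBE0-D3(BJ)/def2-SVP//B3LYP-D3(BJ)/def2-SVP in the gas phase.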